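`CC[N-:7]/[N+:2](C)=[N:4]/C.COC(=O)[CH:3]=[CH2:9]`

Begin with the ring of five reacting atoms at the saddle point, N7, N2, N4, C9 and C3, and find each of them in the reaction as drawn: `CC[N-:7]/[N+:2](C)=[N:4]/C.COC(=O)[CH:3]=[CH2:9]>>CC[N:7]1[N:2](C)[N:4](C)[CH2:9][C@H:3]1C(=O)OC`. As drawn, from left to right, this step is a 1,3-dipolar cycloaddition of an azimine to an alkene.

What are you looking at on the left? The azimine is `CC[N-:7]/[N+:2](C)=[N:4]/C`, a chain of three nitrogens, N7, N2 and N4. N7 stands at one end of that chain, with an ethyl group and the negative formal charge. N2 is the middle atom, with a methyl group and the positive formal charge. N4 stands at the other end, with a methyl group of its own, and it is drawn with a double bond to N2. The alkene is `COC(=O)[CH:3]=[CH2:9]`, methyl acrylate, and its reacting atoms are the two carbons of the double bond. C9 is a methylene end, carrying two hydrogens. C3 carries one hydrogen and the methyl ester group, whose carbonyl carbon is bonded directly to it.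

Which atoms meet which? Take the two ends of the nitrogen chain and the two ends of the double bond. N4-C9 forms, joining the methyl-bearing end nitrogen to the methylene end. N7-C3 forms, joining the ethyl-bearing end nitrogen to the carbon that carries the ester group. So two bonds form, and no bond breaks. N4-N2 drops to a single bond, and C9-C3 drops to a single bond. N7-N2 is drawn single on both sides of the arrow. The path between the two sides passes through a saddle point that is exo, with the ester carbonyl group s-cis to the reacting C9-C3 double bond.

And what do you have on the right? The product is `CC[N:7]1[N:2](C)[N:4](C)[CH2:9][C@H:3]1C(=O)OC`, a saturated ring of three nitrogens and two carbons. Its three nitrogens stand in a row, and each keeps its group: the ethyl group on N7, a methyl group on N2, a methyl group on N4. C9 is now a ring methylene between N4 and C3. C3 is now a stereocentre, carrying its hydrogen and the ester group, which comes through the step as drawn with its bonds unchanged. The formal charges of the azimine are gone from the drawing.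

How far a bond has come means the share that it has made of its change in Wiberg bond order between the path's two ends; energies are electronic, at B3LYP-D3(BJ)/def2-SVP, in the gas phase, counted from the complex of the two partners. 15.4 kcal/mol is the barrier, -18.1 kcal/mol the reaction energy. At the saddle point N4-C9 measures 1.91 Å (bond order 0.52) and N7-C3 measures 2.43 Å (bond order 0.27). There the two forming bonds have come 40% of their way on the mean; in its class, 45 steps computed alike, the median is 39% and eight of ten lie between 35% and 41%: this step lies at the upper edge of that span, within a point of its end. Halved at the median of their reaction energies, -26.9 kcal/mol, these steps show a median of 38% at the saddle points of the more downhill half and of 40% in the other half: in this class the bonds have come less far at the saddle points of the more downhill steps; this step is of the less downhill half. Three classes, computed alike and ordered by their median reaction energies, each with that median and, behind it, the median of how far the bonds have come at its saddle points: a 1,3-dipolar cycloaddition of a sulfine (a thiocarbonyl oxide) to an alkyne, 405 steps: -57.5 kcal/mol, 30%; this step's class, 45 steps: -26.9 kcal/mol, 39%; an electrocyclic ring opening of a cyclobutene, 210 steps: -9.5 kcal/mol, 45%. On a next step of this step's class allow for 4 points to either side of the class's median: eight of ten or more of its steps lie within that; less far the more downhill that next step is. At the more reliable ωB97M-V/def2-TZVP the median reaction energy for the 1,3-dipolar cycloaddition of a sulfine to an alkyne would be about -50 kcal/mol in place of -57.5 kcal/mol.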